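Student: In `CC(=O)C(C)(C)C(N)O`, how do two hydrogens get from one end of the molecule to the other, and what does the trip look like on the way?

Tutor: Start with what the drawing shows. With labels the reactant is `CC(C)([C:9](C)=[O:6])[CH:5](N)[OH:3]`. C5 carries an amino group, the hydroxyl oxygen O3 and the hydrogen H5. O3 carries H3. C9 is a ketone carbon: it bears a methyl group and is doubly bonded to O6. Between C5 and C9 stands one quaternary carbon with two methyl groups. The product is `CC(C)([CH:9](C)[OH:6])[C:5](N)=[O:3]`. Compare the two drawings and the bookkeeping is plain. C5-H5 breaks and C9-H5 forms. O3-H3 breaks and O6-H3 forms. C5-O3 rises to a double bond, and C9-O6 drops to a single bond. The reacting atoms C5, H5, C9, O6, H3 and O3 close a ring of six atoms at the transition state.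

What would one expect from the structures alone? A forecaster who saw no number reasoned that the move of H3 between the two oxygens should be the cheap part. It reasoned that the move of H5 across the quaternary carbon should be the expensive part. The forecaster argued that C9 would accept H5 only once O6 was taking up H3, so it expected O3-H3 to stretch before C5-H5 gives way. The forecaster pictured a path in two stages through one transition state. It expected a high barrier for a neutral rearrangement, and it thought that the assisting proton move would keep the barrier from being extreme. The forecaster judged that the atoms at the saddle point would stand about midway, so it expected a central transition state.

Now walk the path. Two conventions come at the outset: unless something else is named, an energy here is an electronic energy at B3LYP-D3(BJ)/def2-SVP in the gas phase, and a barrier is counted from the minimum at the reactant end of the path, and bond orders are Wiberg bond orders in the IAO basis.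

Look at the four bonds to hydrogen near the reactant end of the stretch: at 6% of the stretch of the path in which the bonds change the electronic energy at B3LYP-D3(BJ)/def2-SVP in the gas phase is 23.7 kcal/mol above the minimum at the reactant end of the path, with C9-H5 at 1.98 Å (bond order 0.04), O6-H3 at 1.64 Å (0.12), C5-H5 at 1.15 Å (0.85), O3-H3 at 0.98 Å (0.75).

Next, ask where the top of the climb lies. In the calculation, the transition state comes at 45% of the stretch of the path in which the bonds change. The climb to that point comes out as a barrier of 45.1 kcal/mol in electronic energy above the minimum at the reactant end of the path at B3LYP-D3(BJ)/def2-SVP in the gas phase. A single-point energy on the same geometries yields a barrier of 50.5 kcal/mol in electronic energy above the minimum at the reactant end of the path at ωB97M-V/def2-TZVP//B3LYP-D3(BJ)/def2-SVP in the gas phase. As for the height, the blind forecast of 40.0 kcal/mol for the barrier in electronic energy above the minimum at the reactant end of the path at B3LYP-D3(BJ)/def2-SVP in the gas phase came out 5.1 kcal/mol too low. The blind forecast that the transition state would be central does not hold: judged by how far the bond changes have come, the transition state is early.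

Which hydrogen is moving at the top? Among the four bonds, at the transition state, C5-H5 is further along than O3-H3, and at the transition state, O6-H3 is less advanced than C9-H5.

Step just past the summit and compare the two bonds to H5 with the two bonds to H3: at 52% of the stretch of the path in which the bonds change the electronic energy at B3LYP-D3(BJ)/def2-SVP in the gas phase is 43.6 kcal/mol above the minimum at the reactant end of the path, with C9-H5 at 1.46 Å (bond order 0.53), O6-H3 at 1.44 Å (0.28), C5-H5 at 1.71 Å (0.25), O3-H3 at 1.08 Å (0.58).

To pin the sequence down, ask where each breaking bond reaches its midpoint. The analysis of the path shows that C5-H5 is half changed at 39% of the stretch of the path in which the bonds change, while O3-H3 is half changed at 66% of that stretch. For the pair of bonds to H3, along the path O3-H3 and O6-H3 change together. On the sequence of the two breaking bonds: the blind forecast that O3-H3 would change before C5-H5 along the path does not hold: along the path O3-H3 lags behind C5-H5.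

And the number of stages? The forecast that the path would run in two stages does not hold: the path has a single stage.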